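I look at `N=[C:4]=[C:1]=N` and `[H][H]` beside `[H]/N=[CH:4]\[CH:1]=N/[H]`, and I begin where the forecaster began. The forecaster thought of a four-centre addition of dihydrogen to the two central carbons of the cumulated diimine. I note what the drawings give me. C1-Ha forms. C4-Hb forms. Ha-Hb breaks. The reacting atoms make a ring of four atoms at the transition state. One molecule stands on the product side.

Next, the height. The forecaster reasoned that a strong closed-shell sigma bond must be given up while two new sigma bonds form without a good orbital match. It reasoned that such an addition should be costly. The forecaster argued that two features would temper the cost. It thought the middle bond of a cumulene should be more reactive than a plain alkene, and it held that the imine nitrogens would polarise the carbons. It also expected the conjugated product to be much more stable, and it reasoned that this gain should pull the saddle point down. The guessed barrier would then stand above ordinary additions but below the extreme for an unactivated alkene.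

Now the geometry. The forecaster judged the two carbons to be equivalent, so it expected the two new bonds to be equal in length. It pictured the dihydrogen bond as clearly stretched, and it expected the carbon-hydrogen bonds to be partly made.

Then the position. The forecaster thought the energy release would push the saddle point toward the reactant side. It held that the strength of the dihydrogen bond should push the other way. It concluded that the transition state would be central.

Now I go to the calculation. I take the geometry, then the energies. The saddle point shows lengths of 1.55 Å for C1-Ha and 1.56 Å for C4-Hb and 0.97 Å for Ha-Hb at the transition state. I need a convention for bond orders: by bond order is meant the Wiberg bond order in the IAO basis, by charge the IAO charge, at B3LYP-D3(BJ)/def2-SVP on the data set's geometries. For the ring the calculation gives a C1-Ha bond order of 0.35 at the transition state, a C4-Hb bond order of 0.35 and an Ha-Hb bond order of 0.44. The carbon-carbon edge of the ring has a C1-C4 bond order of 1.28. On the two new bonds: at the transition state, C1-Ha and C4-Hb are about equally far along. On the share of change: the three forming and breaking bonds have made 44% of their change in bond order on average at the transition state. The calculation also gives a synchronicity of 0.86 at the transition state.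

Now I need energies, and I fix the convention: the level is B3LYP-D3/TZVP in the gas phase and the energies are given in electronic energy, unless something else is named; a barrier is counted from the separate reactants, each as the data set optimised it on its own. The energies are the RGD1 data set's own, at B3LYP-D3/TZVP; the set assigned the saddle point to this reaction with a trained classifier and reports no path followed from it at a DFT level; bond orders and charges are ours, at B3LYP-D3(BJ)/def2-SVP on the data set's geometries. The calculation gives a barrier of 44.3 kcal/mol in electronic energy at B3LYP-D3/TZVP in the gas phase (above the separate reactants, each as the data set optimised it on its own). For the two sides it gives a reaction energy of -55.8 kcal/mol in electronic energy at B3LYP-D3/TZVP in the gas phase (between the molecules of the two sides, each as the data set optimised it on its own). For the way back it gives a reverse barrier of 100.1 kcal/mol in electronic energy at B3LYP-D3/TZVP in the gas phase (above the product as the data set optimised it on its own).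

I go through the guesses one at a time. On the height: the blind forecast of 50.0 kcal/mol for the barrier in electronic energy at B3LYP-D3/TZVP in the gas phase (above the separate reactants, each as the data set optimised it on its own) came out 5.7 kcal/mol too high. On one new bond: the blind forecast of 1.55 Å for C1-Ha at the transition state came out exactly right, which counts as a hit. On the other new bond: the forecast of 1.55 Å for C4-Hb came out 0.01 Å too short, which counts as a hit. On where the saddle point stands: the blind forecast that the transition state would be central holds: the saddle point is central.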